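In `CCOC(=O)/[CH:7]=[CH:2]/[CH2:9][B:3]1OCCO1>>CCOC(=O)[C@@H:7]([CH:2]=[CH2:9])[B:3]1OCCO1`, B3-C7 forms and B3-C9 breaks. As drawn, from left to right, this step is a 1,3-borotropic shift of an allylboron compound. The reactant is an ethyl ester whose acid part has a chain of four carbon atoms: the carbonyl carbon, then C7, then C2, and C9 at the end. C7 and C2 each bear one hydrogen and share a double bond, drawn with the ester group and C9 trans across it, and this double bond adjoins the ester carbonyl. C9 is a methylene group between C2 and B3. Boron is three-coordinate: besides C9 it carries two oxygen atoms, and these belong to a five-membered ring that closes through two further carbon atoms. Both sides of the reaction are neutral, and no atom carries a formal charge as drawn. The reactant has no stereocentre. B3 passes from one end of the three-carbon unit of C7, C2 and C9 to the other end. In the same step, C9-C2 rises to a double bond and C2-C7 drops to a single bond. The five-membered ring on boron and the ethyl ester appear unchanged on both sides, and no bond to hydrogen changes. In the product `[CH2:9]=[CH:2][C@@H:7]([B:3]1OCCO1)C(=O)OCC`, B3-C7 is the new bond, and C7 now bears hydrogen, the ester group, boron and C2, four different groups that make it a stereocentre, drawn in one configuration. C2 and C9 now form a vinyl group, with C9 as its methylene end. Electronic energies in the gas phase, barriers from the reactant at its lowest located minimum; both levels on geometries from B3LYP-D3(BJ)/def2-SVP. At B3LYP-D3(BJ)/def2-SVP this step's barrier is 40.4 kcal/mol, at B3LYP-D3(BJ)/def2-TZVP 42.5 kcal/mol: a move by +2.1 kcal/mol. The class's own record, 87 steps computed alike: a median move of +2.2 kcal/mol, eight of ten from +1.6 kcal/mol to +2.8 kcal/mol: this step lies inside that span. For a next step of this class computed alike: add the class's median to the barrier at B3LYP-D3(BJ)/def2-SVP and allow for 0.6 kcal/mol: in eight of ten or more of these steps the sum lay that near the barrier at B3LYP-D3(BJ)/def2-TZVP. For this step the sum is 42.6 kcal/mol and the barrier at B3LYP-D3(BJ)/def2-TZVP 42.5 kcal/mol: 0.1 kcal/mol apart, within the allowance; without the median added the miss is 2.1 kcal/mol; this step is itself among the 87 steps counted.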